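`O[C:7](O)=[O:3].C[CH:2]=[CH2:4]`

Student: What does it do to the barrier if the hydrogen on C2 of the alkene is swapped for an amino group?

Tutor: Start with what is drawn. The first reaction is `O[C:7](O)=[O:3].C[CH:2]=[CH2:4]>>C[CH:2]1[O:3][C:7](O)(O)[CH2:4]1`, the second is `O[C:7](O)=[O:3].C[C:2](N)=[CH2:4]>>C[C@:2]1(N)[O:3][C:7](O)(O)[CH2:4]1`. In both, carbonic acid `[O:3]=[C:7](O)O` meets an alkene, and a ring of four atoms closes. C4-C7 forms between the methylene end of the alkene and the carbonyl carbon. C2-O3 forms between the inner alkene carbon and the carbonyl oxygen. C2 bears a methyl group in both alkenes. Its remaining place holds a hydrogen in `[CH2:4]=[CH:2]C` and an amino group in `[CH2:4]=[C:2](C)N`. The change therefore sits directly on an atom that receives a new bond, and next to C4.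

From the structures alone, a forecaster reasoned that the nitrogen lone pair would push electron density onto C4 and make that carbon nucleophilic toward C7. It reasoned further that positive charge should build on C2 as the carbon-carbon bond forms, and that the amino group would stabilise this charge. The methyl group alone was thought to give only a weak push. The forecaster expected the amino member to have the lower barrier, by a clear margin.

A word on conventions: what follows is electronic energy at ωB97M-V/def2-TZVP on geometries from B3LYP-D3(BJ)/def2-SVP in the gas phase wherever nothing else is named, with each barrier counted from the complex of the two partners. On the question of which member: the blind forecast that the amino member would have the lower barrier holds: the barrier in electronic energy above the complex of the two partners at ωB97M-V/def2-TZVP//B3LYP-D3(BJ)/def2-SVP in the gas phase for the hydrogen member, 61.2 kcal/mol, is higher than that for the amino member, 34.3 kcal/mol. In the calculation, the barrier in electronic energy above the complex of the two partners at ωB97M-V/def2-TZVP//B3LYP-D3(BJ)/def2-SVP in the gas phase of the amino member lies 26.9 kcal/mol below that of the hydrogen member. As for the size of that gap, the blind forecast of 12.0 kcal/mol for the gap by which the amino member would lie below the other, both barriers taken in electronic energy above the complex of the two partners at ωB97M-V/def2-TZVP//B3LYP-D3(BJ)/def2-SVP in the gas phase, came out 14.9 kcal/mol too small.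

Now to the two transition states, where the reacting atoms form a ring of four atoms in each member. Note that by bond order is meant the Wiberg bond order in the IAO basis, at B3LYP-D3(BJ)/def2-SVP. The amino group stands on C2. The bond to ask about at that atom is C2-O3, and here the share of its change in bond order that C2-O3 has made at the transition state of the amino member, 12%, is smaller than that at the transition state of the hydrogen member, 31%. Next door, at C4, the share of its change in bond order that C4-C7 has made at the transition state of the amino member, 83%, is larger than that at the transition state of the hydrogen member, 47%. Within each member, at the transition state of the hydrogen member, C2-O3 is less advanced than C4-C7, and at the transition state of the amino member, C4-C7 is further along than C2-O3. On how evenly the two bonds change, the synchronicity at the transition state of the hydrogen member, 0.80, is larger than that at the transition state of the amino member, 0.26. For the average, the mean share of their change in bond order that the two forming bonds have made at the transition state of the hydrogen member, 39%, is smaller than that at the transition state of the amino member, 48%. The computed positions are these: the transition state of the hydrogen member is early, and the transition state of the amino member is central. At the end of the step, the reaction energy in electronic energy between the minima at the two ends of the path at ωB97M-V/def2-TZVP//B3LYP-D3(BJ)/def2-SVP in the gas phase for the hydrogen member, 10.3 kcal/mol, is higher than that for the amino member, 9.1 kcal/mol.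

Which of these shares goes along with the barrier in this pair?

In this pair the lower barrier in electronic energy above the complex of the two partners at ωB97M-V/def2-TZVP//B3LYP-D3(BJ)/def2-SVP in the gas phase goes with the larger share of its change in bond order that C4-C7 has made at the transition state.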